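Notes to self: what does the saddle point of this step look like, and how high does it stand?

The step as drawn: `Cl[B-:6](Cl)([CH2:2][CH:7]=[CH2:5])[N+:1](C1CC1)=[CH2:8]>>Cl[B:6](Cl)[N:1](C1CC1)[CH2:8][CH2:5][CH:7]=[CH2:2]`.

As drawn, from left to right, this step is a transfer of the allyl group from boron to the imine carbon within the adduct of an allylborane with an imine, over a ring of six, giving an aminoborane.

Reading the left side: B6 carries two chlorines, N1 and the allyl chain, which is attached through C2. Boron has a formal minus and N1 a formal plus. N1 also bears the cyclopropyl group and is double-bonded to the methylene carbon C8. On the right, both formal charges are gone. C5-C8 forms and C2-B6 breaks. C7-C2 rises to a double bond, while C5-C7 and N1-C8 each drop to a single bond. The atoms C2, C7, C5, C8, N1 and B6 make up the ring in which all of this happens.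

Open points: does the path stop anywhere on the way? How long are the two key bonds at the saddle point, and how far has each come? What do the other ring bonds look like there? What happens to the charge on the two carbons that meet?

The path runs in one stage.

The optimised saddle point is a boat, with a single imaginary frequency of 490i cm-1 and lengths of 2.04 Å for C5-C8 and 1.91 Å for C2-B6 at the transition state. For scale, the ends of the path have C2-B6 measuring 1.61 Å at the reactant end of the path and C5-C8 measuring 1.54 Å at the product end of the path.

Now for progress. The bond orders are of Wiberg's kind, in the IAO basis and the charges are IAO charges, at B3LYP-D3(BJ)/def2-SVP. C5-C8 has covered 50% of the way to its product bond order at the transition state, and C2-B6 has covered 39% of the way to its product bond order. On average the two forming and breaking bonds stand at 45% of their change in bond order, with a synchronicity of 0.88 at the transition state. This is a central transition state.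

Around the ring, the saddle point has C7-C2 with a bond order of 1.36 at the transition state, C5-C7 with a bond order of 1.42 and N1-C8 with a bond order of 1.33.

On to the charges at the two meeting carbons. C8 holds -0.05 e on C8 at the reactant end of the path, then -0.11 e on C8 at the transition state. C5 holds -0.32 e on C5 at the reactant end of the path, then -0.30 e on C5 at the transition state.

Next, the height. The level is B3LYP-D3(BJ)/def2-TZVP//B3LYP-D3(BJ)/def2-SVP in the gas phase, the energies are given in free energy (low modes after Grimme, 1 M) and a barrier is counted from the minimum at the reactant end of the path, unless something else is named. The climb comes out as a barrier that comes to 15.6 kcal/mol in free energy (low modes after Grimme, 1 M) above the minimum at the reactant end of the path at B3LYP-D3(BJ)/def2-TZVP//B3LYP-D3(BJ)/def2-SVP in the gas phase.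

Where does the step end? The calculation puts it at a -21.4 kcal/mol reaction energy in free energy (low modes after Grimme, 1 M) between the minima at the two ends of the path at B3LYP-D3(BJ)/def2-TZVP//B3LYP-D3(BJ)/def2-SVP in the gas phase.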